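Which bonds have to be made and broken in `CCOC(=O)N1C[C:7](=[O+:2][O-:6])C1>>CCOC(=O)N1C[C:7]2(C1)[O:2][O:6]2`? Read the labels and you find one new bond, C7-O6, and none that breaks. As drawn, from left to right, this step is a closure of a carbonyl oxide to a dioxirane.

What do you have on the left? The molecule is built on a four-membered ring of three carbons and one nitrogen, and that nitrogen carries an ethyl carbamate group. The carbon across the ring from the nitrogen is C7, and this ring atom is the carbon of the carbonyl oxide. C7 is drawn with a double bond to O2, and O6 stands at the end of the chain, with no bond to C7. O2 bears a formal positive charge and O6 a formal negative charge.

And on the right? The product holds a three-membered ring of one carbon and two oxygens, and that carbon also belongs to the four-membered ring, which makes the two rings a spiro pair sharing a single atom. C7 is that shared atom. The new bond C7-O6 closes the small ring, and C7-O2 drops to a single bond. Where did the formal charges go? The product is drawn with none on O2 or O6.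

Energies, geometries and harmonic frequencies alike come from B3LYP-D3(BJ)/def2-SVP, gas phase; throughout this class one molecule becomes another; both reaction energies are taken between the reactant and the product, each at its lowest located minimum, the reactant side's energy being taken off the product side's. A correction of +0.6 kcal/mol leads from this step's reaction energy of -24.9 kcal/mol in electronic energy to -24.3 kcal/mol with zero-point energy. Zero-point energy is what vibrations hold even at absolute zero, and the correction is its change from the reactant side to the product side; no molecule is gained or lost here, so the correction reflects stiffer or softer vibrations, not more or fewer of them. For the 17,607 computed steps of whatever class in which one molecule becomes another, the largest with 26 non-hydrogen atoms, 0.0 kcal/mol is the median correction, and from -0.9 kcal/mol to +1.9 kcal/mol lie four in five; for a step whose class is not counted, that gives the rule by the count of molecules: the electronic reaction energy as it stands, margin 1.9 kcal/mol. +0.6 kcal/mol is the median correction of 32 counted steps of this one class; four in five of them lie from +0.3 kcal/mol to +0.8 kcal/mol; this step lies inside that range. On a further step of the class the estimate of the reaction energy with zero-point energy is its electronic reaction energy plus 0.6 kcal/mol, with a margin of 0.3 kcal/mol (how far that range reaches from its median: at least four in five of the counted steps stay within that margin); such a margin covers the correction alone and says nothing of how accurate either reaction energy is. On this step the rule by the count of molecules adds nothing: -24.9 kcal/mol against -24.3 kcal/mol computed, 0.6 kcal/mol apart, inside the count's margin of 1.9 kcal/mol. The class's rule on this step: -24.9 kcal/mol plus 0.6 kcal/mol gives -24.3 kcal/mol, which is the computed value to the tenth; the nearer estimate is the class's.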